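Read as drawn, the two reactants each offer one carbon to the exchange. In the imine `[H]/N=[CH:1]/C`, C1 is doubly bonded to a nitrogen that bears a hydrogen, and it carries a methyl group and the hydrogen H1. In the amide `C[C:4](=O)[NH2:8]`, C4 is the carbonyl carbon, with a methyl group on one side and the amino nitrogen N8 on the other. The products are `C[CH:4]=O` and `[H]/N=[C:1](/C)[NH2:8]`: H1 now stands on the carbonyl carbon and the amino group on the imine carbon. Four bonds are involved. C1-H1 breaks and C4-N8 breaks, while C4-H1 forms and N8-C1 forms. The two double bonds, carbon to nitrogen and carbon to oxygen, are drawn alike on both sides of the equation.

At the saddle point the reacting atoms C1, H1, C4 and N8 form a ring of four atoms. The saddle point and the minima on both sides of it were optimised at B3LYP-D3(BJ)/def2-SVP in the gas phase, and every other level discussed below is a single point on those structures.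

Two things are open. How high is the barrier of this exchange? And by how much does that number differ when the energy is evaluated at another level, with the structures kept?

As a convention, what follows is electronic energy at B3LYP-D3(BJ)/def2-SVP in the gas phase wherever nothing else is named, with each barrier counted from the separated molecules.

The shifts come before the barriers, beginning with the level that shares the basis set of the optimisation. For this saddle point, in electronic energy in the gas phase, the change from B3LYP-D3(BJ)/def2-SVP to B3LYP/def2-SVP//B3LYP-D3(BJ)/def2-SVP raises the barrier, counted from the separated molecules, by 5.8 kcal/mol. For the second level, in electronic energy in the gas phase, the change from B3LYP-D3(BJ)/def2-SVP to M06-2X/def2-TZVP//B3LYP-D3(BJ)/def2-SVP raises the barrier, counted from the separated molecules, by 5.1 kcal/mol.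

The barriers themselves can then be set out in the same order of levels. At the level of the optimisation, the exchange has a barrier in electronic energy above the separated molecules at B3LYP-D3(BJ)/def2-SVP in the gas phase that comes to 67.6 kcal/mol. The single points with the same basis set yield a barrier in electronic energy above the separated molecules at B3LYP/def2-SVP//B3LYP-D3(BJ)/def2-SVP in the gas phase that comes to 73.4 kcal/mol. The remaining set of single points leads to a barrier in electronic energy above the separated molecules at M06-2X/def2-TZVP//B3LYP-D3(BJ)/def2-SVP in the gas phase that comes to 72.7 kcal/mol.

What of the balance between the two sides of the equation? The optimised minima give a reaction energy of 9.6 kcal/mol in electronic energy between the separate, relaxed molecules of the two sides at B3LYP-D3(BJ)/def2-SVP in the gas phase. Next stands a reaction energy of 9.9 kcal/mol in electronic energy between the separate, relaxed molecules of the two sides at B3LYP/def2-SVP//B3LYP-D3(BJ)/def2-SVP in the gas phase. The series closes with a reaction energy of 9.4 kcal/mol in electronic energy between the separate, relaxed molecules of the two sides at M06-2X/def2-TZVP//B3LYP-D3(BJ)/def2-SVP in the gas phase.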